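Which bonds change in `[H]/[N:1]=[CH:7]/[CH:3](C)[CH2:4][CH:6](O)O>>O[C:6](O)=[CH2:4].C/[CH:3]=[CH:7]\[NH2:1]`, and what do I allow for on the barrier of a step like this one?

Begin with the bonds that have to be made and broken: N1-H6 forms, while H6-C6 and C3-C4 break. Three further bonds change their order in the same step: C6-C4 rises to a double bond, C7-C3 rises to a double bond, and N1-C7 drops to a single bond. By its class are meant the steps of two public data sets, computed anew, that share its pattern of bonds formed, broken and changed in order between the same elements.

Now look at the reactant, one open chain with no ring in it. At one end stands an imine: N1 is double-bonded to C7 and carries one unnamed hydrogen. C7 bears one hydrogen and is bonded to C3. C3 is the branch point of the chain: it bears a methyl group and one hydrogen, and it links C7 to the methylene carbon C4. C4 is bonded to C6 at the other end of the chain. C6 bears two hydroxyl groups and one hydrogen, H6.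

H6 passes from C6 to N1, at the opposite end of the chain. At the saddle point the reacting atoms N1, C7, C3, C4, C6 and H6 form a ring of six atoms. Breaking C3-C4 cuts the chain in two, so one reactant gives two products. The methyl group and the two hydroxyl groups stay where they are drawn.

One product is an alkene: C6 bears both hydroxyl groups, and C4 is now a terminal methylene. The other is an enamine, with the new double bond between C3, which keeps the methyl group, and C7, and with N1 now carrying two hydrogens, one of them the former H6.

Electronic energies in the gas phase, barriers from the minimum at the reactant end of the path; both levels on geometries from B3LYP-D3(BJ)/def2-SVP. At B3LYP/def2-SVP this step's barrier is 58.6 kcal/mol, at B3LYP-D3(BJ)/def2-SVP 57.3 kcal/mol: a move by -1.3 kcal/mol. The 41 steps of its class computed alike show -0.8 kcal/mol in the median for that change, eight of ten between -1.3 kcal/mol and -0.3 kcal/mol: this step lies at the lower edge of that span. What to allow for on a next step of this class computed alike: 0.5 kcal/mol around the barrier at B3LYP/def2-SVP with the class's median added, as in eight of ten or more of these steps. For this step the sum is 57.8 kcal/mol and the barrier at B3LYP-D3(BJ)/def2-SVP 57.3 kcal/mol: 0.5 kcal/mol apart, within the allowance; without the median added the miss is 1.3 kcal/mol; this step is itself among the 41 steps counted. This step's barrier is better taken from ωB97M-V/def2-TZVP, which on the same geometries gives 65.7 kcal/mol.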